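Bonds to track across `CN(C)C(=O)[CH2:3][CH2:7][N+:5](C)(C)[O-:4]>>CN(C)C(=O)[CH:3]=[CH2:7].C[N:5](C)[OH:4]`: H3-O4 has to be made, and H3-C3 and C7-N5 have to be broken. As drawn, from left to right, this step is a Cope elimination.

The left side holds one molecule, `CN(C)C(=O)[CH2:3][CH2:7][N+:5](C)(C)[O-:4]`, an amine oxide. A two-carbon chain of C3 and C7 runs from the dimethylamide group to N5, with the group on C3 and N5 on C7. Both carbons are methylene carbons, and H3 is one of the two hydrogens on C3. N5 bears two methyl groups and a formal plus charge. O4, bonded to N5, bears a formal minus charge, and the molecule as a whole is neutral.

The right side holds two molecules. One is `[CH2:7]=[CH:3]C(=O)N(C)C`, where C3 still bears the dimethylamide group and C7 is a methylene end. C3-C7 rises to a double bond. The other is dimethylhydroxylamine, `C[N:5](C)[OH:4]`, with the former H3 on O4 and no formal charge on N5 or O4.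

The hydrogen taken sits on C3, the carbon next to C7, and the atom receiving it is O4, on the nitrogen attached to C7. C7-N5 is the one link between the carbon chain and the nitrogen fragment. With that bond gone, the atoms make up two separate molecules.

Everything here is at B3LYP-D3(BJ)/def2-SVP in the gas phase, the geometries and harmonic frequencies too; each reaction energy is the difference between the separate, relaxed molecules of the two sides: what the product side has, less what the reactant side has; the class is one in which one molecule becomes two. This step's reaction energy is 10.7 kcal/mol in electronic energy and 6.8 kcal/mol with zero-point energy: a correction of -3.9 kcal/mol. The correction is a change in zero-point energy, the energy that every vibration keeps even at absolute zero: one molecule ends as two, so some vibrations have turned into free motion, and the product side holds less zero-point energy. For the 8,144 computed steps of whatever class in which one molecule becomes two, the largest with 24 non-hydrogen atoms, the correction has a median of -3.8 kcal/mol, and four in five lie between -5.0 kcal/mol and -2.4 kcal/mol; so a step of no known class is estimated by its electronic reaction energy less 3.8 kcal/mol, with 1.4 kcal/mol as the margin. Counting this class alone, 66 steps give a median correction of -4.0 kcal/mol, four in five between -4.3 kcal/mol and -3.6 kcal/mol; this step lies inside that range. For a further step of the class: take 4.0 kcal/mol off its electronic reaction energy to obtain the one with zero-point energy; margin 0.4 kcal/mol (how far that range reaches from its median); it is the correction's spread that the margin measures: how accurate the reaction energy is at this level is another matter. This step by the coarser rule: 6.9 kcal/mol, against 6.8 kcal/mol from the calculation, a gap of 0.1 kcal/mol, inside that rule's margin of 1.4 kcal/mol. By the class's median, 10.7 kcal/mol less 4.0 kcal/mol, the estimate for this step is 6.7 kcal/mol: a gap of 0.1 kcal/mol to the computed 6.8 kcal/mol, inside the class's margin of 0.4 kcal/mol; the two estimates are equally close.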